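Take `C[C:5](=O)[N:1](C)N[C:6](O)=[O:4]>>C[C:5](=O)[O:4][C:6]1(O)N[N:1]1C`: N1-C6 forms, C5-O4 forms, N1-C5 breaks, and C6-O4 drops to a single bond. All four changes belong to one step. By its class are meant the steps of two public data sets, computed anew, that share its pattern of bonds formed, broken and changed in order between the same elements.

The reactant is a hydrazine with a different set of groups on each nitrogen. N1 carries a methyl group and an acetyl group, whose carbonyl carbon is C5, and it has no hydrogen. The other nitrogen, which has no label, carries one hydrogen and is bonded to C6. C6 is the carbon of a carbamic acid group: it holds a hydroxyl group and the carbonyl oxygen O4, drawn with a double bond. C5 keeps its methyl group and its own carbonyl oxygen, and that oxygen has no label and no change in its bonds. The nitrogen-nitrogen bond stands in both structures, as do the N-H bond, the hydroxyl group on C6 and the methyl group on N1. Along the backbone of the reactant the atoms run C5, N1, the unlabelled nitrogen, C6, O4. The two ends of that chain, C5 and O4, are the atoms joined by the new bond C5-O4. N1 and C6 stand on either side of the unlabelled nitrogen, and they are the atoms joined by the new bond N1-C6. At the saddle point the reacting atoms N1, C5, O4 and C6 form a ring of four atoms. The product has a three-membered ring of C6, N1 and the unlabelled nitrogen, a diaziridine, and the acetyl group now stands on O4 as an ester. C6 bears four single bonds: to the hydroxyl group, to O4 and to both ring nitrogens.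

The geometries come from B3LYP-D3(BJ)/def2-SVP; the barriers, electronic energies in the gas phase, count from the minimum at the reactant end of the path. From M06-2X/def2-TZVP to ωB97M-V/def2-TZVP this step's barrier goes from 69.9 kcal/mol to 69.5 kcal/mol: by -0.4 kcal/mol. The class's own record, 96 steps computed alike: a median move of -0.6 kcal/mol, eight of ten from -2.4 kcal/mol to +0.5 kcal/mol: this step lies inside that span. The barrier at M06-2X/def2-TZVP with the class's median added came within 1.8 kcal/mol of the barrier at ωB97M-V/def2-TZVP in eight of ten or more of these steps: allow for as much on a next step of the class. This step's own sum, 69.3 kcal/mol, misses its barrier at ωB97M-V/def2-TZVP by 0.2 kcal/mol: within the allowance; taken as it is, the barrier at M06-2X/def2-TZVP misses that at ωB97M-V/def2-TZVP by 0.4 kcal/mol; this step is one of the 96 steps counted.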